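What can anyone know of this step before a single energy exists? A forecaster could see the drawn structures and the bonds that change, and it could see the level and the medium; it could see no number from the calculation. The step as drawn is `O=[C:2]1[CH2:5]/[C:7](=C\c2ccoc2)[O:8]1>>O=[C:2]=[CH2:5].C(c1ccoc1)=[C:7]=[O:8]`.

As drawn, from left to right, this step is a [2+2] cycloreversion of a 4-alkylidene beta-lactone to two ketenes.

What can be read off the drawing? The reactant holds a four-membered ring of C2, C5, C7 and O8. C2 carries a carbonyl oxygen outside the ring. C7 carries an exocyclic double bond to the carbon that bears the furan ring. Two bonds break, C5-C7 and C2-O8. C5-C2 rises to a double bond, and O8-C7 rises to a double bond. C2 and C5 leave as one ketene, and C7 and O8 leave with the furan-bearing carbon as the other.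

That drawing says nothing yet about how the two breaking bonds share the work, so what could be argued from it? The forecaster reasoned that a synchronous split into two ketenes would be disfavoured by orbital symmetry. It reasoned that stretching C5-C7 would put negative character on C5 and positive character on C7. Negative charge on C5 should draw help from the C2 carbonyl, and positive charge on C7 should draw help from O8 and from the conjugated furan group, though the forecaster was probably mistaken about the furan, since the orbital that empties on C7 lies at right angles to the conjugated pi system. Stretching C2-O8 would give an acylium and an enolate that is conjugated with the furan, but the forecaster mistook the enolate for an alkoxide and so thought that these would lack comparable help from the furan group. It concluded that C5-C7 should be the more broken bond at the transition state and that C2-O8 should lag behind it.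

What would all this mean for the height of the barrier? The forecaster reasoned, from its probably mistaken premise, that the electron-rich furan ring should support the positive charge on C7 and lower the barrier somewhat against an unsubstituted alkylidene lactone. And where on the path would the transition state stand? The forecaster reasoned that one bond would be far along while the other was only beginning, and that the products would lie uphill; it concluded that the transition state would be central.

Each of these claims now needs its number, and the energies come first. The level is ωB97M-V/def2-TZVP//B3LYP-D3(BJ)/def2-SVP in the gas phase and the energies are given in free energy (low modes after Grimme, 1 atm), unless something else is named; a barrier is counted from the reactant at its lowest located minimum. For the overall change, the calculation gives an 11.5 kcal/mol reaction energy in free energy (low modes after Grimme, 1 atm) between the separate, relaxed molecules of the two sides at ωB97M-V/def2-TZVP//B3LYP-D3(BJ)/def2-SVP in the gas phase. The climb to the saddle point comes to a barrier of 47.0 kcal/mol in free energy (low modes after Grimme, 1 atm) above the reactant at its lowest located minimum at ωB97M-V/def2-TZVP//B3LYP-D3(BJ)/def2-SVP in the gas phase. The blind forecast of 40.0 kcal/mol for the barrier in free energy (low modes after Grimme, 1 atm) above the reactant at its lowest located minimum at ωB97M-V/def2-TZVP//B3LYP-D3(BJ)/def2-SVP in the gas phase lies 7.0 kcal/mol under the calculated value.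

Does the structure found have the character of a transition state at all? The optimised geometry has a single imaginary frequency of 338i cm-1. What, then, has happened to the ring there? The reactant has C5-C7 at 1.51 Å at the reactant end of the path, and the saddle point has C5-C7 at 1.67 Å at the transition state. The forecast of 2.15 Å for C5-C7 is 0.48 Å longer than the calculated value. The second breaking bond needs the same check: the reactant has C2-O8 at 1.39 Å at the reactant end of the path, and the saddle point has C2-O8 at 2.43 Å at the transition state. The forecast of 1.85 Å for C2-O8 is 0.58 Å shorter than the calculated value.

A distance alone is a poor measure of what remains of a bond, so a second measure is needed. Charges are IAO charges and bond orders are Wiberg bond orders in the IAO basis, at B3LYP-D3(BJ)/def2-SVP. How much of each breaking bond remains at the saddle point? The structure has C5-C7 with a bond order of 0.70 at the transition state and C2-O8 with a bond order of 0.14. The two remaining ring bonds show C5-C2 with a bond order of 1.22 and O8-C7 with a bond order of 1.49.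

How do those figures compare with the whole change that each bond must undergo? C5-C7 stands at 30% of its change in bond order, and C2-O8 stands at 86% of its change in bond order. At the transition state, C5-C7 is less advanced than C2-O8. The blind forecast that C5-C7 would be the more broken bond, with C2-O8 lagging, does not hold. As for the sequence, along the path C2-O8 changes before C5-C7, and along the path the bonds change in one stage. What does the motion across the saddle point contain? C5-C7 makes up 30% of the stretching of the two breaking bonds in the imaginary mode, and C2-O8 makes up 70% of the stretching of the two breaking bonds in the imaginary mode. A single index for the pair is a synchronicity of 0.52 at the transition state.

One question remains: where on the path does this structure stand? On average the two breaking bonds stand at 58% of their change in bond order at the transition state. The blind forecast that the transition state would be central holds: this is a central transition state.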